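The first thought on seeing the structures goes to what stands on the carbonyl carbon: `O=[C:6]([N:9]=[N+:7]=[N-:5])[C:1](F)(F)F>>[N:5]#[N:7].O=[C:6]=[N:9][C:1](F)(F)F`. The step drawn here, read from left to right, is a Curtius rearrangement. On the left, C1 carries three fluorines and is bonded to the carbonyl carbon C6. C6 also carries the azide chain, in which N9 is the nitrogen attached to carbon, N7 the central nitrogen and N5 the terminal one. On the right, N7 and N5 have left as a molecule of dinitrogen, and C1 stands on N9. C1-C6 and N9-N7 break, and C1-N9 forms. So the trifluoromethyl group moves from C6 to N9.

The forecaster pictured this migration as an electron-pair shift from C1-C6 toward an electron-poor nitrogen. It reasoned that the three fluorines would pull density out of that bond and lower its donor ability. The forecaster concluded that the trifluoromethyl group would be a poor partner for such a shift. It expected a noticeably higher barrier than for an alkyl or aryl migrating group. The forecaster reasoned that a reluctant group should give a later transition state than a good migrating group. It argued that N9-N7 would have to stretch substantially for the group to commit. That bond should be lengthened from its azide value yet not separated. C1-C6 should be clearly elongated but should remain unbroken. Both breaking coordinates would then be intermediate, and the forecaster judged the position central.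

The question of height comes first, and here barriers are counted from the reactant at its lowest located minimum; unless something else is named they are given in electronic energy, in the gas phase, at ωB97M-V/def2-TZVP//B3LYP-D3(BJ)/def2-SVP. For the step as drawn, the calculation gives a barrier in electronic energy above the reactant at its lowest located minimum at ωB97M-V/def2-TZVP//B3LYP-D3(BJ)/def2-SVP in the gas phase that comes to 32.3 kcal/mol. The blind forecast of 32.0 kcal/mol for the barrier in electronic energy above the reactant at its lowest located minimum at ωB97M-V/def2-TZVP//B3LYP-D3(BJ)/def2-SVP in the gas phase was 0.3 kcal/mol too low, which counts as a hit. The overall balance of the step is a reaction energy of -64.9 kcal/mol in electronic energy between the separate, relaxed molecules of the two sides at ωB97M-V/def2-TZVP//B3LYP-D3(BJ)/def2-SVP in the gas phase.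

Geometry comes next, beginning with the bond to the migrating group. The optimised structures have a C1-C6 distance of 1.55 Å at the reactant end of the path and a C1-C6 distance of 1.68 Å at the transition state. The forecast of 1.85 Å for C1-C6 was 0.17 Å too long. In the azide chain, the bond that breaks has an N9-N7 distance of 1.24 Å at the reactant end of the path and an N9-N7 distance of 1.88 Å at the transition state. The forecast of 1.65 Å for N9-N7 was 0.23 Å too short. The bond that forms has a C1-N9 distance of 2.23 Å and a C1-N9 distance of 1.40 Å at the product end of the path.

Bond orders give a second view of the same geometry, and bond orders are Wiberg bond orders in the IAO basis and charges are IAO charges, at B3LYP-D3(BJ)/def2-SVP. The three bonds that form or break show a C1-C6 bond order of 0.64 at the transition state, an N9-N7 bond order of 0.39 and a C1-N9 bond order of 0.15. Of the two that break, the bond order of C1-C6 at the transition state, 0.64, is larger than that of N9-N7, 0.39. The two remaining bonds on the list carry a C6-N9 bond order of 1.52 at the transition state and an N7-N5 bond order of 2.91. N7 carries 0.36 e on N7 at the reactant end of the path and 0.12 e on N7 at the transition state. N9 carries -0.30 e on N9 at the reactant end of the path and -0.21 e on N9 at the transition state. Along the reaction coordinate, the path has a single stage. In sequence, along the path C1-C6 lags behind N9-N7, and along the path N9-N7 changes before C1-N9. N9-N7 has made 73% of its change in bond order at the transition state, while C1-C6 has made 27% of its change in bond order. C1-N9 has made 14% of its change in bond order, and the three forming and breaking bonds have made 38% of their change in bond order on average. The blind forecast that the transition state would be central does not hold: this is an early transition state.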